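In `C=[CH:4][CH:7]([OH:1])[NH:5][C:2](O)=[O:3]>>C=[CH:4][C:2](O)([OH:3])[NH:5][CH:7]=[O:1]`, C7 carries a vinyl group through C4, a hydroxyl group made up of O1 and H1, one hydrogen and N5, and on the far side of N5 stands C2, the carbon of a carbamic acid group, with a hydroxyl group of its own and a double bond to O3. What changes in this step is this: a carbon-carbon bond forms, a hydrogen-oxygen bond forms, a carbon-carbon bond breaks, a hydrogen-oxygen bond breaks, a carbon-oxygen single bond becomes a double bond and a carbon-oxygen double bond becomes a single bond; the class of this step holds steps that start from one molecule, taken from two public data sets and computed anew, that share one pattern of such changes with it. For the class it counts which bonds change and which of them share an atom, nothing else in the molecule; no member has more than 10 non-hydrogen atoms. The starting molecule is an open chain, with N5 bearing one hydrogen and linking C7 to C2. C7-C4 breaks and C2-C4 forms: the vinyl group passes across N5 from C7 to C2. In the same step, O1-H1 breaks and O3-H1 forms, and H1 ends up on the oxygen of the carbamic acid carbon. C7-O1 rises to a double bond, and C2-O3 drops to a single bond. New in the product are the vinyl group on C2, which now bears two hydroxyl groups as well as N5, and a formyl group on N5, in which C7 bears one hydrogen and a double bond to O1. The geometries come from B3LYP-D3(BJ)/def2-SVP; the barriers, electronic energies in the gas phase, count from the minimum at the reactant end of the path. 83.8 kcal/mol at M06-2X/def2-TZVP, 82.9 kcal/mol at ωB97M-V/def2-TZVP: this step's barrier moves by -0.9 kcal/mol between the two. Among the 178 steps of its class computed alike the median move is +0.4 kcal/mol; between -0.5 kcal/mol and +2.2 kcal/mol lie eight of ten: this step lies under the lower end of that span. The class's median move is small, +0.4 kcal/mol, so it is the allowance that counts; for a next step of this class computed alike, add the class's median to its barrier at M06-2X/def2-TZVP and allow 1.8 kcal/mol either way for the barrier at ωB97M-V/def2-TZVP: eight of ten or more of the counted steps lay inside. Taken as it is, this step's barrier at M06-2X/def2-TZVP misses the one at ωB97M-V/def2-TZVP by 0.9 kcal/mol; adding the median gives 84.2 kcal/mol and leaves 1.3 kcal/mol: within the allowance; here the barrier at M06-2X/def2-TZVP taken as it is lies nearer than the sum; that allowance is the span's longer side from the median: a step can lie beyond the end nearer the median and within the allowance. The 178 steps counted include this step.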